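`C/[N+:7]([CH2-:5])=[CH:9]/C#N.C[C:6](C=O)=[CH2:4]>>C[N:7]1[CH2:5][CH2:4][C@:6](C)(C=O)[C@@H:9]1C#N`

`C/[N+:7]([CH2-:5])=[CH:9]/C#N.CC(=O)[C:6](C)=[CH2:4]>>CC(=O)[C@:6]1(C)[C@H:9](C#N)[N:7](C)[CH2:5][CH2:4]1`

Taken from left to right as drawn, the one reaction is a 1,3-dipolar cycloaddition of an azomethine ylide to an alkene and so is the other.

One group separates the two drawings: the formyl group on C6 of the formyl member is an acetyl group on C6 of the acetyl member. On the left-hand side of each reaction stand two separate molecules. One is the azomethine ylide, the same in both members: a methylene end C5 on N7, with N7 carrying a methyl group and doubly bonded to C9, and C9 carrying a cyano group. The other is an alkene, with a terminal methylene C4 doubly bonded to C6, and C6 carrying a methyl group and the varied carbonyl group. On the right-hand side stands one molecule. It is a saturated five-membered ring with one nitrogen. Two bonds are new, C9-C6 and C5-C4, and they close that ring. C6-C4 drops to a single bond. The double bond from the ylide nitrogen to its cyano-bearing carbon is a single bond on the right-hand side, and the formal charges of the ylide are gone. The changed group sits directly on C6, an atom whose bonds change, on both sides of the reaction. Its carbonyl carbon, bonded to C6, bears a hydrogen in the formyl member and a methyl group in the acetyl member.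

Only the medium changes; the reaction energies stay electronic and at B3LYP-D3(BJ)/def2-SVP; both reaction energies are defined alike: the difference between the separate, relaxed molecules of the two sides, with the left-hand side subtracted; two reaction energies within 1.0 kcal/mol of each other are too close to call; otherwise the more negative one is named as the lower; the four numbers rest on the structures optimised in the gas phase. For the reaction energy in the gas phase the calculation returns -50.9 kcal/mol for the formyl member and -53.0 kcal/mol for the acetyl member; the difference comes to 2.1 kcal/mol, and the lower value belongs to the acetyl member. In a conductor-like polarizable continuum model of acetonitrile the formyl member shows a reaction energy of -45.3 kcal/mol, the acetyl member one of -47.5 kcal/mol: a difference of 2.2 kcal/mol, and the acetyl member lies lower. The difference, the acetyl member's reaction energy less the formyl member's, is itself a reaction energy: that of a formal exchange, the acetyl member's reaction run forwards and the formyl member's run backwards. The step from the gas phase to the conductor-like model of acetonitrile changes the reaction energy of the formyl member by +5.6 kcal/mol and that of the acetyl member by +5.5 kcal/mol; the difference reads -2.1 kcal/mol in the gas phase and -2.2 kcal/mol in the conductor-like model of acetonitrile and so changes by 0.1 kcal/mol. Within the class (381 counted pairs from 354 reactions), a reaction energy shifts by 4.3 kcal/mol in the median, a difference by 0.5 kcal/mol (sizes only); eight in ten differences change by 1.0 kcal/mol at most; ranking is possible in the gas phase for 298 pairs: in the conductor-like model of acetonitrile the ranking comes out the same in 280, opposite in none, too close to call in 18; this pair was itself counted. Looking ahead to the next pair of this class, carry the difference in the gas phase over unchanged; eight times out of ten the difference in the conductor-like model of acetonitrile lies within 1.0 kcal/mol of that; the ranking is kept in 280 of 298 ranked pairs; the 0.5 kcal/mol of a difference compares with 4.3 kcal/mol for a reaction energy on its own: at least double; what is measured is the change of medium, not the error of the continuum model. Carried over unchanged, this pair's difference would be off by 0.1 kcal/mol, within the 1.0 kcal/mol allowed; the acetyl member stays the lower member, in the gas phase and in the conductor-like model of acetonitrile.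

How often such an estimate holds was counted on some computed cases of the class; for further cases it may hold less often.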